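The forecaster could see the two structures, the bonds that change, the level and the medium, and it could see no number of the calculation. Partner A is `O=[C:4]=[CH:6]Br`, which bears C4 and C6, and partner B is `[O:9]=[CH:2]C1CC1`, which bears C2 and O9. In partner A, C4 carries a double bond to an oxygen and a double bond to C6, and C6 carries the bromine and one hydrogen. In partner B, C2 carries the cyclopropyl group, one hydrogen and a double bond to O9.

Which bonds have to change? C6-C2 forms and C4-O9 forms. C6-C4 drops to a single bond, and C2-O9 drops to a single bond. The product is drawn with a four-membered ring that bears the bromine on one carbon and the cyclopropyl group on the next.

What should the transition state look like? The forecaster assumed a formal cycloaddition through a single transition state. The forecaster reasoned that C4 was the electrophilic carbon and that O9 was the nucleophilic end of partner B. The forecaster concluded that the carbon-oxygen contact would develop well ahead of the carbon-carbon contact. It pictured C2 still far from C6 at that point. The forecaster judged that the carbon C2 would be hardly pyramidalised there. The forecaster concluded that the transition state would lie early because the second bond would be so little formed.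

How high should the climb be? The forecaster reasoned that the bromine on C6 would draw electron density away and make C4 more electrophilic. The forecaster thought that the cyclopropyl group on C2 would ease the step as well. It argued that the step would still cost energy because no Lewis acid would assist and no medium would shelter the separated charge.

What shape does the path take in the calculation? The path runs in one stage.

How long are the two contacts at the saddle point? The optimised structure has C6-C2 measuring 2.38 Å at the transition state. The forecast of 2.45 Å for C6-C2 was 0.07 Å too long, which counts as a hit. The second contact comes out as C4-O9 measuring 1.69 Å. The forecast of 1.75 Å for C4-O9 was 0.06 Å too long, which counts as a hit. The path ends with C6-C2 measuring 1.55 Å at the product end of the path and C4-O9 measuring 1.36 Å.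

How far have the bonds come at the saddle point? By bond order is meant the Wiberg bond order in the IAO basis, by charge the IAO charge, at B3LYP-D3(BJ)/def2-SVP. The calculation finds C6-C2 with a bond order of 0.26 at the transition state and C4-O9 with a bond order of 0.52. The two bonds of the starting partners stand at C6-C4 with a bond order of 1.36 and C2-O9 with a bond order of 1.36. C6-C2 has made 27% of its change in bond order, and C4-O9 has made 48% of its change in bond order. On average the two forming bonds stand at 37% of their change in bond order. The blind forecast that the transition state would be early holds: this is an early transition state.

Has charge moved between the partners? Partner B has given up 0.11 e of charge at the transition state, and partner A has taken up 0.11 e of charge at the transition state. Along the path, O9 goes from a charge of -0.40 e on O9 at the reactant end of the path to a charge of -0.36 e on O9 at the transition state. For C2 the same two points show a charge of 0.28 e on C2 at the reactant end of the path and a charge of 0.24 e on C2 at the transition state.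

Which orbitals face each other across the closer gap? Partner A brings the HOMO of partner A at -6.5 eV at B3LYP-D3(BJ)/def2-SVP and the LUMO of partner A at -2.3 eV at B3LYP-D3(BJ)/def2-SVP. Partner B brings the HOMO of partner B at -7.0 eV at B3LYP-D3(BJ)/def2-SVP and the LUMO of partner B at -0.6 eV at B3LYP-D3(BJ)/def2-SVP. The gap from the HOMO of partner A to the LUMO of partner B at B3LYP-D3(BJ)/def2-SVP, 5.9 eV, is larger than the gap from the HOMO of partner B to the LUMO of partner A at B3LYP-D3(BJ)/def2-SVP, 4.6 eV.

What remains is the energy. What follows is electronic energy at ωB97M-V/def2-TZVP on geometries from B3LYP-D3(BJ)/def2-SVP in the gas phase wherever nothing else is named, with each barrier counted from the separated molecules. For the whole step the calculation has a reaction energy in electronic energy between the separate, relaxed molecules of the two sides at ωB97M-V/def2-TZVP//B3LYP-D3(BJ)/def2-SVP in the gas phase that comes to -34.0 kcal/mol. What does it cost to bring the partners into shape? The electronic distortion energy of partner B at B3LYP-D3(BJ)/def2-SVP in the gas phase, 7.2 kcal/mol, is smaller than that of partner A, 21.9 kcal/mol. Between the partners so shaped there is an electronic interaction energy of -13.0 kcal/mol between the two distorted partners at the transition state at B3LYP-D3(BJ)/def2-SVP in the gas phase.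

How high is the climb itself? One figure is a 16.0 kcal/mol barrier in electronic energy above the separated molecules at B3LYP-D3(BJ)/def2-SVP in the gas phase. The other is a 20.3 kcal/mol barrier in electronic energy above the separated molecules at ωB97M-V/def2-TZVP//B3LYP-D3(BJ)/def2-SVP in the gas phase. The blind forecast of 25.0 kcal/mol for the barrier in electronic energy above the separated molecules at ωB97M-V/def2-TZVP//B3LYP-D3(BJ)/def2-SVP in the gas phase was 4.7 kcal/mol too high.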